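Two bonds have to be made in `C[c:10]1[n:8][cH:5][cH:9][n:7][n:2]1.C1CC([CH:6]=[CH2:4])C1>>C[C@:10]12[N:8]=[CH:5][C@H:9]([N:7]=[N:2]1)[CH2:4][C@@H:6]2C1CCC1`: C10-C6 and C9-C4. No bond has to break outright. The seven other bonds that change keep their atoms joined and alter their order.

Which atoms of the ring take the new bonds? `C[c:10]1[n:8][cH:5][cH:9][n:7][n:2]1` is a six-membered ring of three nitrogens and three carbons. Going round it, the atoms are C10, N8, C5, C9, N7 and N2. C10 carries the methyl group and stands between N8 and N2, while C5 and C9 each carry a hydrogen. C10 and C9 face each other across the ring, with N8 and C5 on one side and N2 and N7 on the other.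

What does the partner bring? `[CH2:4]=[CH:6]C1CCC1` has one double bond, C6-C4. C4 is its methylene end, and C6 carries a hydrogen and the cyclobutyl group. None of the bonds of that four-membered ring takes part.

How do the two join? C6, the carbon with the cyclobutyl group, goes to C10, the carbon with the methyl group, and the methylene end C4 goes to C9. The two alkene carbons thus span the ring from one side of it to the other.

What becomes of the ring? C10 and C9 each end up with four single bonds, and C6-C4 drops to a single bond. N2-N7 rises to a double bond, and N8-C5 rises to a double bond. The product is `C[C@@:10]12[N:8]=[CH:5][C@@H:9]([CH2:4][C@@H:6]1C1CCC1)[N:7]=[N:2]2`, a bicycle with C10 and C9 as bridgeheads and three two-atom bridges: N8 and C5, N2 and N7, C6 and C4. Both N2 and N7 remain in the molecule at the end of this step.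

How high is the barrier of this step?

Energies are electronic, at B3LYP-D3(BJ)/def2-SVP; the barrier is counted from the complex of the two partners; each number in a solvent rests on single points at the gas-phase geometries and is set against the gas phase; 0.5 kcal/mol or less counts as about the same. The calculation finds for this addition a barrier of 23.8 kcal/mol in the gas phase.

The conductor-like model lowers the barrier by 1.3 kcal/mol in acetonitrile and lowers it by 0.6 kcal/mol in toluene. SMD lowers the barrier by 0.6 kcal/mol in acetonitrile and raises it by 0.4 kcal/mol in toluene: the second counts as about the same as in the gas phase. The two continuum models part most for toluene: SMD gives a barrier 1.0 kcal/mol higher than the conductor-like model.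

By charge is meant the IAO charge. The labelled atoms are C10, N8, C5, C9, N7 and N2 of the ring and C6 and C4 of the alkene: C10-C6 forms, C9-C4 forms, C6-C4 drops to a single bond, C10-N8, C10-N2, C5-C9 and N7-C9 each drop to a single bond, and N2-N7 and N8-C5 each rise to a double bond. Signs aside, the labelled atoms bear about as much charge at the transition state as at the reactant end of the path. In every 100 steps computed alike whose labelled atoms bear about as much charge, signs aside, at the transition state, acetonitrile in the conductor-like model lowers the barrier in 51, raises it in 16 and leaves it about the same in 33: this step belongs to the 51 with the lower barrier; in SMD acetonitrile lowers this step's barrier.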